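`CC(=O)[C:9]#[N+:7][O-:1].C1CC1[C:2]#[CH:3]`

Groups first: an acetyl group sits directly on C9 of the nitrile oxide `CC(=O)[C:9]#[N+:7][O-:1]`, and a cyclopropyl ring sits directly on C2 of the alkyne `C1CC1[C:2]#[CH:3]`, whose other end, C3, carries one hydrogen. The step as drawn is `CC(=O)[C:9]#[N+:7][O-:1].C1CC1[C:2]#[CH:3]>>CC(=O)[c:9]1[n:7][o:1][c:2](C2CC2)[cH:3]1`. As drawn, from left to right, this step is a 1,3-dipolar cycloaddition of a nitrile oxide to an alkyne. In the nitrile oxide, C9 is triple-bonded to N7, N7 bears the formal positive charge, and O1 on N7 bears the formal negative one. The alkyne has its triple bond between C2 and C3. Two bonds form: C9-C3 joins the carbon end of the nitrile oxide to the hydrogen-bearing alkyne carbon, and O1-C2 joins its oxygen end to the cyclopropyl-bearing carbon. In the calculation, the reacting atoms form a ring of five atoms at the saddle point. New in `CC(=O)[c:9]1[cH:3][c:2](C2CC2)[o:1][n:7]1` is the five-membered isoxazole ring, drawn with no formal charges: C9, with its acetyl group, now stands next to N7 and C3, and C2, with its cyclopropyl ring, next to O1 and C3. Geometries from B3LYP-D3(BJ)/def2-SVP; on them electronic energies in the gas phase, barriers from the separated molecules. The barrier of this step: 9.8 kcal/mol at B3LYP/def2-SVP; 4.7 kcal/mol at B3LYP-D3(BJ)/def2-SVP; the move, -5.1 kcal/mol. Of its class 138 steps are computed alike: for them that move has a median of -6.9 kcal/mol, and eight of ten lie between -8.5 kcal/mol and -5.2 kcal/mol: this step lies over the upper end of that span. Take the barrier at B3LYP/def2-SVP of a next step computed alike and add the median of its class; the barrier at B3LYP-D3(BJ)/def2-SVP should lie within 1.7 kcal/mol of that: of the steps counted, eight of ten or more bear that out. Taken as it is, this step's barrier at B3LYP/def2-SVP misses the one at B3LYP-D3(BJ)/def2-SVP by 5.1 kcal/mol; the class's median added gives a sum of 2.9 kcal/mol, 1.8 kcal/mol away: outside the allowance. This step is one of the 138 steps counted.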